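What changes in the step `C[O:2][C:1][CH2:5]C(F)F>>C[O:2]/[CH:1]=[CH:5]/C(F)F`, and how high is its barrier? H5-C1 has to form and H5-C5 has to break. As drawn, from left to right, this step is a 1,2-shift of hydrogen in a singlet carbene.

The reactant is a carbene with its divalent centre at C1. As drawn, C1 carries two neighbours and no hydrogen: O2 on one side and C5 on the other. O2 belongs to a methoxy group, so its second bond goes to a methyl carbon. C5 is a methylene carbon: it carries H5, a second hydrogen and a difluoromethyl group. The carbon of that group bears two fluorine atoms and one hydrogen. Neither side of the reaction carries a formal charge, and neither side contains a ring.

The atom that shifts is H5, and it starts on C5, the direct neighbour of the carbene centre. Its path runs from one carbon to the adjacent one, across the link between C5 and C1. The second hydrogen on C5, the methyl group, the two fluorine atoms and the carbon that bears them all stand outside the list of changing bonds.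

In the product, H5-C1 is the new bond and C5-C1 rises to a double bond. C1 now bears the former H5 and O2 beside C5, while C5 bears its remaining hydrogen and the difluoromethyl group. The methoxy and difluoromethyl groups are drawn trans across the new double bond.

Electronic energies in the gas phase, barriers from the reactant at its lowest located minimum; both levels on geometries from B3LYP-D3(BJ)/def2-SVP. From B3LYP-D3(BJ)/def2-SVP to ωB97M-V/def2-TZVP this step's barrier goes from 22.7 kcal/mol to 23.8 kcal/mol: by +1.1 kcal/mol. Eight of ten of the 117 steps of its class computed alike show a move between -0.7 kcal/mol and +2.2 kcal/mol, with a median of +0.8 kcal/mol: this step lies inside that span. What to allow for on a next step of this class computed alike: 1.5 kcal/mol around the barrier at B3LYP-D3(BJ)/def2-SVP with the class's median added, as in eight of ten or more of these steps. For this step the sum is 23.5 kcal/mol and the barrier at ωB97M-V/def2-TZVP 23.8 kcal/mol: 0.3 kcal/mol apart, within the allowance; without the median added the miss is 1.1 kcal/mol; this step is one of the 117 steps counted.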